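We begin at one single bond between two rings, and we draw that bond three times on the board. The step, each time, is a turn about the bond that joins two aromatic rings, through the plane. Before we sketch anything, we name where our numbers come from. Coordinates and energies are those of a neural network potential, OrbMol v2.

Our first case is `C[O:7][c:4]1ccc[cH:6][c:3]1-[c:1]1[cH:2]sc2nc(-c3ccccc3)c[n:5]21`, compound P. The bond C3-C1 ties a benzene ring to a five-membered ring holding sulfur, and that ring shares an edge with a second five-membered ring carrying a phenyl group. Around C3-C1 of compound P, N5 belongs to a fused ring, C2 bears a hydrogen, C4 bears a methoxy group and C6 bears a hydrogen. Going through the plane brings C4 of compound P past C2 and C6 past N5. The twist about C3-C1 of compound P reads 0° in the transition structure, against about 45° in the form it leaves and about 45° in the form it reaches. At the saddle point, where C4 of compound P meets C2, O7···H2 is down to 2.08 Å.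

Next we put up `COc1c[c:11]([O:15]C)[c:13](-[c:14]2[c:9](/C=C/C(=O)/C=C/c3ccccc3)nc3ccc[cH:10][n:12]32)[cH:16]c1OC`, compound Q. The bond C13-C14 ties a benzene ring with three methoxy groups to a five-membered ring fused to a six-membered ring. From C9 a chain runs out through an alkene, a ketone and another alkene to a phenyl group. Of the four atoms beside the axis of compound Q, C11 bears a methoxy group, C16 bears a hydrogen, C9 bears an alkene or imine carbon and N12 belongs to a fused ring. Going through the plane brings C11 of compound Q past N12 and C16 past C9. A turn about C11-O15 of compound Q comes with the motion. At the saddle point the twist of one ring against the other of compound Q comes to 4°; it is about 55° in the form it leaves and about 55° in the form it reaches. On the edge where C11 of compound Q faces N12, the closest contact at the saddle point is O15···H10 at 1.93 Å.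

Last comes `CO[c:22]1cc(/C=C2\OC(O)=C(c3cc(Cl)cc(Cl)c3)C2=O)c[cH:18][c:21]1-[c:17]1[c:19]([O:20]C)ccc[cH:24]1`, compound R. Here the bond C17-C21 ties one benzene ring to another. The ring of C21 carries, opposite C21, an alkene that leads to a five-membered ring with one ring oxygen, a hydroxy group, a ketone and a dichlorophenyl group. Around C17-C21 of compound R, C22 bears a methoxy group, C18 bears a hydrogen, C19 bears a methoxy group and C24 bears a hydrogen. In the flat form of compound R C19 lines up with C18, and C24 with C22. The angle between the two ring planes of compound R moves from about 60° through 0° at the saddle point to about 60°. Where C19 of compound R passes C18, the nearest approach is O20···H18 at 1.92 Å.

Now we step back and set the drawings side by side. These molecules differ in more than the groups beside the axis. We tally the methoxy groups at the axis: one in compound P, one in compound Q, and one on each ring in compound R. We also tally the ring nitrogens at the axis: compound P and compound Q each have one, and compound R has none. With that tally on the board, we put the question. How do the three barriers rank? Gas-phase electronic energy is meant, measured from the first minimum.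

We write down a barrier of 4.7 kcal/mol for compound P and a 9.8 kcal/mol barrier for compound R. We then add a climb of 16.6 kcal/mol to the saddle point for compound Q. A single starting conformer stands behind each barrier. We line the three up on the board. From the lowest barrier to the highest the order is compound P, compound R, compound Q. We also check the two ends of each turn. The end of compound P lies at 0.0 kcal/mol against the start, which counts as level. The end minus the start of compound Q comes to 0.2 kcal/mol, and the two count as level. The end of compound R lies at 0.0 kcal/mol against the start, which counts as level. Each molecule has a single computed saddle point here, and others may exist. One last line goes under the source of our energies. The potential was trained to match ωB97M-V/def2-TZVPD.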